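A: Take the acetamido member, `CC(=O)N[C@H]1C[C@@H:3]2[N:8]=[N:9][C@@:4]1(C)[N:2]=[N:6]2`, and the ethylthio member, `CCS[C@H]1C[C@@H:3]2[N:8]=[N:9][C@@:4]1(C)[N:2]=[N:6]2`. C3 and C4 are bridgehead carbons. Two nitrogen bridges join them: N6 and N2 on one side, N8 and N9 on the other. C4 carries a methyl group and C3 a hydrogen.

B: Where does the varied group stand?

A: On the ring carbon bonded to C4. That carbon is a neighbour of a reacting atom and gains or loses no bond of its own. The acetamido group is attached through its nitrogen, the ethylthio group through its sulfur. The rest of the two molecules is identical.

B: And what has to happen?

A: For the acetamido member the step is `CC(=O)N[C@H]1C[C@@H:3]2[N:8]=[N:9][C@@:4]1(C)[N:2]=[N:6]2>>CC(=O)N[C@H]1C[CH:3]=[N:8][N:9]=[C:4]1C.[N:6]#[N:2]`. In both members C4-N2 breaks and N6-C3 breaks, and N2 and N6 leave as dinitrogen. C4-N9 rises to a double bond, C3-N8 rises to a double bond, N2-N6 rises to a triple bond, and N8-N9 drops to a single bond. The product ring of `CC(=O)N[C@H]1CC=NN=C1C` has six atoms.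

B: Then the questions are these. Does a change at that neighbouring carbon move the barrier? Does C4-N2, at the carbon next to the group, differ from N6-C3, at the other bridgehead? Where does the step end?

A: Barrier, then. Unless something else is named, an energy here is an electronic energy at ωB97M-V/def2-TZVP on geometries from B3LYP-D3(BJ)/def2-SVP in the gas phase, and a barrier is counted from the reactant at its lowest located minimum. In the calculation the acetamido member has a barrier for the acetamido member of 12.6 kcal/mol in electronic energy above the reactant at its lowest located minimum at ωB97M-V/def2-TZVP//B3LYP-D3(BJ)/def2-SVP in the gas phase. The ethylthio member has a barrier for the ethylthio member of 13.6 kcal/mol in electronic energy above the reactant at its lowest located minimum at ωB97M-V/def2-TZVP//B3LYP-D3(BJ)/def2-SVP in the gas phase. Put side by side, the barrier in electronic energy above the reactant at its lowest located minimum at ωB97M-V/def2-TZVP//B3LYP-D3(BJ)/def2-SVP in the gas phase of the ethylthio member lies 1.1 kcal/mol above that of the acetamido member.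

B: Now the two breaking bonds, one member at a time.

A: The bond orders are of Wiberg's kind, in the IAO basis, at B3LYP-D3(BJ)/def2-SVP. C4-N2 and N6-C3 are about equally far along at the transition state of the acetamido member, and C4-N2 at the transition state of the acetamido member, 1.83 Å, is longer than N6-C3, 1.79 Å. Turning to the ethylthio group, C4-N2 and N6-C3 are about equally far along at the transition state of the ethylthio member, and N6-C3 at the transition state of the ethylthio member, 1.79 Å, is shorter than C4-N2, 1.83 Å.

B: How do the two members compare directly?

A: The two members are about the same in the C4-N2 distance, the N6-C3 distance, the mean share of their change in bond order that the two breaking bonds have made and the synchronicity, all at the transition state.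

B: Where does the saddle point sit between reactant and products?

A: The transition state is central in both members.

B: And at the end of the step, with the dinitrogen gone?

A: At that end, the reaction energy in electronic energy between the separate, relaxed molecules of the two sides at ωB97M-V/def2-TZVP//B3LYP-D3(BJ)/def2-SVP in the gas phase for the ethylthio member, -37.0 kcal/mol, is lower than that for the acetamido member, -35.4 kcal/mol.

B: What do the energies from the geometry optimisation itself give for the barriers?

A: On those energies the calculation finds that the barrier in electronic energy above the reactant at its lowest located minimum at B3LYP-D3(BJ)/def2-SVP in the gas phase for the ethylthio member, 10.9 kcal/mol, is higher than that for the acetamido member, 9.5 kcal/mol.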